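For the step `CO[C:3]1=[C:6](OC)[C@@H:8](C(C)C)[C:1]1=O>>CO[C:3](/[C:6](OC)=[CH:8]\C(C)C)=[C:1]=O`, how far along its path does the saddle point lie, how does that go with the reaction energy, and where does this step stand among its like?

On the reactant `CO[C:3]1=[C:6](OC)[C@@H:8](C(C)C)[C:1]1=O`, C3 and C6 each carry a methoxy group, attached through its oxygen, and these two carbons are joined by the drawn carbon-carbon double bond. C8, the neighbour of C6, carries one hydrogen and an isopropyl group, and it is the one stereocentre drawn in the molecule. C1, the neighbour of both C3 and C8, is the carbonyl carbon, and its oxygen is the one atom it bears outside the ring. The molecule as drawn is built on a four-membered ring of carbon atoms. The product `COC(=C=O)/C(=C\C(C)C)OC` holds the same atoms in an open chain.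

As drawn, from left to right, this step is an electrocyclic ring opening of a cyclobutenone to a vinylketene.

The account of the step goes bond by bond. C1-C8 breaks. This bond joins the carbonyl carbon to the carbon with the isopropyl group, and neither of its two ends carries a methoxy group directly. Each end has a methoxy-bearing carbon as its neighbour: C3 stands next to C1, and C6 stands next to C8.

No new pair of atoms becomes bonded in this step. The other three bonds that change join the same atoms on both sides of the arrow. C1-C3 rises to a double bond. C1 keeps its double bond to oxygen, and it is now the central carbon of the ketene unit, with two double bonds and no further substituent. C3 is the outer carbon of that unit and still bears its methoxy group. C3-C6 drops to a single bond. C6-C8 rises to a double bond. C6 keeps its methoxy group on this new alkene, while C8 keeps its hydrogen and its isopropyl group and is no longer a stereocentre. The drawn double bond of the reactant has thus moved from the C3 and C6 pair of atoms to the C6 and C8 pair.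

How far a bond has come means the share that it has made of its change in Wiberg bond order between the path's two ends; energies are electronic, at B3LYP-D3(BJ)/def2-SVP, in the gas phase, counted from the minimum at the reactant end of the path. 30.9 kcal/mol is the barrier, +20.3 kcal/mol the reaction energy. The saddle point in numbers: C1-C8 2.28 Å (bond order 0.32). The breaking bond has come 68% of its way at the saddle point; the 632 steps of its class computed alike show a median of 59%, eight of ten between 56% and 63%: this step lies over the upper end of that span. Up to a reaction energy of -1.5 kcal/mol, their median, these steps make up the half with the lower reaction energies, with saddle points at a median of 58%; the other half at 60%: in this class the bonds have come less far at the saddle points of the steps with the lower reaction energies; this step is of the half with the higher reaction energies. Three classes, computed alike and ordered by their median reaction energies, each with that median and, behind it, the median of how far the bonds have come at its saddle points: a 1,3-dipolar cycloaddition of an azimine to an alkyne, 158 steps: -51.5 kcal/mol, 30%; a [2+2] cycloaddition of two ketenes to a cyclobutane-1,3-dione, 68 steps: -27.8 kcal/mol, 39%; this step's class, 632 steps: -1.5 kcal/mol, 59%. In this step's class the bonds have come within 4 points of the class's median in eight of ten or more of the steps: so much to allow for on a next step of the class; less far the lower that next step's reaction energy.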